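Two substituents sit on the inner carbons of the diene `[CH2:3]=[C:6](C)[C:5](=[CH2:8])F`: a methyl group on C6 and a fluorine atom on C5. Its outer carbons, C3 and C8, are unsubstituted methylene ends. The partner `CC[CH:7]=[O:4]` is an aldehyde, whose carbon C7 carries an ethyl group and one hydrogen and is double-bonded to O4. The reaction as drawn is `C[C:6](=[CH2:3])[C:5](F)=[CH2:8].CC[CH:7]=[O:4]>>CC[C@H:7]1[CH2:3][C:6](C)=[C:5](F)[CH2:8][O:4]1`. As drawn, from left to right, this step is a hetero-Diels-Alder reaction of a diene with a heterodienophile.

Two bonds form: C3-C7 forms between the methylene end C3 and the aldehyde carbon, and C8-O4 forms between the methylene end C8 and the oxygen. C3-C6 drops to a single bond, C5-C8 drops to a single bond, C7-O4 drops to a single bond, and C6-C5 rises to a double bond. At the saddle point the reacting atoms form a ring of six atoms, and the shape is endo, with the ethyl group as reference. The product `CC[C@H:7]1[CH2:3][C:6](C)=[C:5](F)[CH2:8][O:4]1` has a new six-membered ring containing one oxygen atom. In it, C7 bears the ethyl group and one hydrogen and is drawn with a defined configuration.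

In this class two molecules meet at the saddle point; level, geometries and harmonic frequencies: B3LYP-D3(BJ)/def2-SVP, gas phase; both barriers count from the separated molecules. Zero-point energy is what a molecule's vibrations keep at absolute zero; a barrier takes in its change from starting point to saddle point. This step's barrier: 23.8 kcal/mol in electronic energy, 25.4 kcal/mol with zero-point energy; the correction is +1.6 kcal/mol. Four in five of 630 counted steps of the class show a correction from +1.4 kcal/mol to +2.5 kcal/mol, median +2.0 kcal/mol; this step's correction lies inside that range. To estimate a further step of this class, add 2.0 kcal/mol to its electronic barrier and expect to be within 0.6 kcal/mol, as for at least four in five counted steps. This step's own sum, 25.8 kcal/mol, misses the computed 25.4 kcal/mol by 0.4 kcal/mol: inside the margin.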